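Start with the drawing, `CO[C:7](=O)[CH-:4]S(C)(=O)=O.CC(C)=C[CH:2]=[O:5]>>CO[C:7](=O)[C@H:4](S(C)(=O)=O)[C@H:2](C=C(C)C)[O-:5]`, and with what sits around the reacting atoms. C4 bears the negative charge and holds two groups: the ester group, joined through C7, and the methylsulfonyl group. C2 is the aldehyde carbon, doubly bonded to O5. Next to C2 stands a carbon-carbon double bond whose other end carries two methyl groups. Going across the arrow, C4-C2 forms as a new bond, C2-O5 drops to a single bond, and the negative charge ends up on O5.

As drawn, from left to right, this step is a 1,2-addition of a nucleophile to the carbonyl group of an unsaturated carbonyl compound.

For a chemist planning this addition, three things are open. How high is the climb to the saddle point? How much does that figure move when the kind of energy changes? And where does the path end relative to its start?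

Here the level is ωB97M-V/def2-TZVP//B3LYP-D3(BJ)/ma-def2-SVP (with p functions on hydrogen) in a conductor-like polarizable continuum model of dimethyl sulfoxide, energies are told in electronic energy and a barrier is measured from the separated molecules, save where something else is named; the geometries were optimised in that medium too.

The bare electronic energy is the place to begin, and for this saddle point the calculation gives a 10.3 kcal/mol barrier at ωB97M-V/def2-TZVP//B3LYP-D3(BJ)/ma-def2-SVP (with p functions on hydrogen) in a conductor-like polarizable continuum model of dimethyl sulfoxide, in electronic energy, above the separated molecules.

Zero-point energy is the vibrational energy that a molecule keeps even at absolute zero. Once that term is included, the step has an 11.5 kcal/mol barrier at ωB97M-V/def2-TZVP//B3LYP-D3(BJ)/ma-def2-SVP (with p functions on hydrogen) in a conductor-like polarizable continuum model of dimethyl sulfoxide, in electronic energy with zero-point energy, above the separated molecules. Put as a shift, the barrier, counted from the separated molecules, rises by 1.2 kcal/mol when electronic energy with zero-point energy takes the place of electronic energy at B3LYP-D3(BJ)/ma-def2-SVP (with p functions on hydrogen) in a conductor-like polarizable continuum model of dimethyl sulfoxide.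

Enthalpy is the next kind on the way, and here the computed figure is an 11.1 kcal/mol barrier at ωB97M-V/def2-TZVP//B3LYP-D3(BJ)/ma-def2-SVP (with p functions on hydrogen) in a conductor-like polarizable continuum model of dimethyl sulfoxide, in enthalpy, above the separated molecules. As a shift, the barrier, counted from the separated molecules, moves by 0.8 kcal/mol when enthalpy takes the place of electronic energy at B3LYP-D3(BJ)/ma-def2-SVP (with p functions on hydrogen) in a conductor-like polarizable continuum model of dimethyl sulfoxide: the two values count as about the same.

Now comes the number that a synthetic chemist tends to reach for. The free-energy treatment gives a 23.7 kcal/mol barrier at ωB97M-V/def2-TZVP//B3LYP-D3(BJ)/ma-def2-SVP (with p functions on hydrogen) in a conductor-like polarizable continuum model of dimethyl sulfoxide, in free energy (harmonic, 1 atm), above the separated molecules. Seen as a shift, the barrier, counted from the separated molecules, rises by 13.4 kcal/mol when free energy (harmonic, 1 atm) takes the place of electronic energy at B3LYP-D3(BJ)/ma-def2-SVP (with p functions on hydrogen) in a conductor-like polarizable continuum model of dimethyl sulfoxide.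

The low modes can be handled in another way, and the step then carries a 25.3 kcal/mol barrier at ωB97M-V/def2-TZVP//B3LYP-D3(BJ)/ma-def2-SVP (with p functions on hydrogen) in a conductor-like polarizable continuum model of dimethyl sulfoxide, in free energy (low modes after Grimme, 1 atm), above the separated molecules.

The standard state is the last setting to change. The harmonic treatment now comes to a 21.8 kcal/mol barrier at ωB97M-V/def2-TZVP//B3LYP-D3(BJ)/ma-def2-SVP (with p functions on hydrogen) in a conductor-like polarizable continuum model of dimethyl sulfoxide, in free energy (harmonic, 1 M), above the separated molecules. With the low modes handled the other way, the same saddle point has a 23.4 kcal/mol barrier at ωB97M-V/def2-TZVP//B3LYP-D3(BJ)/ma-def2-SVP (with p functions on hydrogen) in a conductor-like polarizable continuum model of dimethyl sulfoxide, in free energy (low modes after Grimme, 1 M), above the separated molecules.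

That leaves the far side of the saddle point, where O5 carries the charge.

The step ends with a 3.7 kcal/mol reaction energy at ωB97M-V/def2-TZVP//B3LYP-D3(BJ)/ma-def2-SVP (with p functions on hydrogen) in a conductor-like polarizable continuum model of dimethyl sulfoxide, in electronic energy, between the minima at the two ends of the path.

The calculation also gives a 5.6 kcal/mol reaction energy at B3LYP-D3(BJ)/ma-def2-SVP (with p functions on hydrogen) in a conductor-like polarizable continuum model of dimethyl sulfoxide, in electronic energy, between the minima at the two ends of the path.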